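`Br[C:6]#[N+:7][O-:3].C[C:9](c1cccc(Cl)c1)=[CH2:8]`

Five atoms make up the ring in which the bonds change: O3, N7, C6, C8 and C9, drawn for the 3-chlorophenyl member as `Br[C:6]#[N+:7][O-:3].C[C:9](c1cccc(Cl)c1)=[CH2:8]>>C[C@@:9]1(c2cccc(Cl)c2)[O:3][N:7]=[C:6](Br)[CH2:8]1`. Two bonds form, C6-C8 and O3-C9, and these close the ring. C8-C9 drops to a single bond. C6-N7 is triple on the left of the drawing and double on the right.

Every member starts from the same partner, `Br[C:6]#[N+:7][O-:3]`, which supplies C6, N7 and O3, with bromine staying on C6. The other partner, here `C[C:9](c1cccc(Cl)c1)=[CH2:8]`, supplies C8 and C9. C8 is the methylene end, and C9 carries a methyl group plus the group that varies. That group sits directly on a reacting atom, the carbon that takes up O3.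

Now the grouping, read off the drawings. Five members join C9 to a carbon of a benzene ring. In the 2-chlorophenyl member, `C[C:9](c1ccccc1Cl)=[CH2:8]`, chlorine stands on the ring carbon adjacent to the attachment point. The 3-chlorophenyl member has it one carbon along, and in the 4-chlorophenyl member, `C[C:9](c1ccc(Cl)cc1)=[CH2:8]`, it stands opposite the attachment point. The 3,5-difluorophenyl member carries two fluorines on its ring, and the pentafluorophenyl member carries five. The phenoxy member, `C[C:9](Oc1ccccc1)=[CH2:8]`, is the odd one as drawn: an oxygen sits on C9, and the ring hangs on that oxygen.

Open questions. How high is the climb in each member? Does the place of the chlorine show up in it? Does the oxygen on C9 set the phenoxy member apart? What else changes from member to member along with the barrier?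

Before any energies: energies are given in electronic energy at ωB97M-V/def2-TZVP//B3LYP-D3(BJ)/def2-SVP in the gas phase and a barrier is counted from the separated molecules, unless something else is named. Chlorine on the adjacent carbon against chlorine one carbon along: the barrier in electronic energy above the separated molecules at ωB97M-V/def2-TZVP//B3LYP-D3(BJ)/def2-SVP in the gas phase for the 2-chlorophenyl member, 10.3 kcal/mol, is higher than that for the 3-chlorophenyl member, 8.8 kcal/mol. Then the two fluorines beside the opposite chlorine: the barrier in electronic energy above the separated molecules at ωB97M-V/def2-TZVP//B3LYP-D3(BJ)/def2-SVP in the gas phase for the 3,5-difluorophenyl member, 8.8 kcal/mol, and that for the 4-chlorophenyl member, 8.9 kcal/mol, are about the same. The five fluorines go beside the oxygen-linked group: the barrier in electronic energy above the separated molecules at ωB97M-V/def2-TZVP//B3LYP-D3(BJ)/def2-SVP in the gas phase for the pentafluorophenyl member, 9.3 kcal/mol, and that for the phenoxy member, 9.0 kcal/mol, are about the same. Across all six the calculation has a range of 1.5 kcal/mol between the lowest and the highest value of the barrier in electronic energy above the separated molecules at ωB97M-V/def2-TZVP//B3LYP-D3(BJ)/def2-SVP in the gas phase in the series.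

Does the reaction energy go along with the barrier here? In rising order of the reaction energy in electronic energy between the separate, relaxed molecules of the two sides at ωB97M-V/def2-TZVP//B3LYP-D3(BJ)/def2-SVP in the gas phase: the phenoxy member, -62.5 kcal/mol; the 2-chlorophenyl member, -59.6 kcal/mol, and the 3-chlorophenyl member, -59.2 kcal/mol, and the 4-chlorophenyl member, -59.1 kcal/mol, and the 3,5-difluorophenyl member, -58.9 kcal/mol, about the same; the pentafluorophenyl member, -55.8 kcal/mol. Across the series the barrier in electronic energy above the separated molecules at ωB97M-V/def2-TZVP//B3LYP-D3(BJ)/def2-SVP in the gas phase shows no usable straight-line relation with the reaction energy in electronic energy between the separate, relaxed molecules of the two sides at ωB97M-V/def2-TZVP//B3LYP-D3(BJ)/def2-SVP in the gas phase.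

Next, the saddle point itself, with one convention to note: charges are IAO charges and bond orders are Wiberg bond orders in the IAO basis, at B3LYP-D3(BJ)/def2-SVP. The transition state is early in all six members. How long are C6-C8 and O3-C9 there, taking the 2-chlorophenyl, pentafluorophenyl and phenoxy members as samples? The optimised structures have 2.26 Å for C6-C8 and 2.55 Å for O3-C9 at the transition state of the 2-chlorophenyl member, 2.23 Å for C6-C8 and 2.53 Å for O3-C9 at the transition state of the pentafluorophenyl member, and 2.25 Å for C6-C8 and 2.71 Å for O3-C9 at the transition state of the phenoxy member.

And the charges, one atom at a time? Start at C9, the atom bearing the varied group. In rising order of the charge on C9 at the transition state: the 2-chlorophenyl member, 0.04 e, and the pentafluorophenyl member, 0.04 e, and the 3,5-difluorophenyl member, 0.05 e, and the 3-chlorophenyl member, 0.05 e, and the 4-chlorophenyl member, 0.05 e, about the same; the phenoxy member, 0.25 e. Across the old double bond sits C8. In rising order of the charge on C8 at the transition state: the phenoxy member, -0.38 e; the 3-chlorophenyl member, -0.30 e, and the 4-chlorophenyl member, -0.30 e, and the 2-chlorophenyl member, -0.29 e, and the 3,5-difluorophenyl member, -0.29 e, and the pentafluorophenyl member, -0.29 e, about the same. O3 is the atom that ends up bonded to C9. In rising order of the charge on O3 at the transition state: the phenoxy member, -0.37 e; the 2-chlorophenyl member, -0.32 e, and the 4-chlorophenyl member, -0.32 e, and the pentafluorophenyl member, -0.32 e, and the 3,5-difluorophenyl member, -0.31 e, and the 3-chlorophenyl member, -0.31 e, about the same.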